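The bonds to be made in `FC(F)[C:4]#[N+:2][S-:8].C[C:6](C)=[CH:7]C=O>>C[C:6]1(C)[S:8][N:2]=[C:4](C(F)F)[C@H:7]1C=O` are C4-C7 and S8-C6; no bond has to be broken outright.

The step drawn here, read from left to right, is a 1,3-dipolar cycloaddition of a nitrile sulfide to an alkene.

The nitrile sulfide is an open chain of three heavy atoms, with carbon C4 at one end, sulfur S8 at the other and nitrogen N2 between them. C4-N2 is drawn as a triple bond, S8 is attached to N2 by a single bond, the formal positive charge stands on N2 and the formal negative charge on S8. C4 carries a difluoromethyl group. The alkene is an unsaturated aldehyde: its double bond C7-C6 links C6, which carries two methyl groups, to C7, which carries one hydrogen and the aldehyde group. The product is one neutral molecule with a five-membered ring of one sulfur, one nitrogen and three carbon atoms. The new bond C4-C7 joins the nitrile carbon to the alkene carbon that bears the aldehyde group, and the new bond S8-C6 joins the sulfur to the alkene carbon that bears the methyl groups. C7-C6 drops to a single bond. C4-N2, a triple bond in the nitrile sulfide, is a double bond in the product. The product is drawn with formal charges on neither N2 nor S8. C7 is a stereocentre in the product, drawn in one configuration.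

The two reaction energies told here are taken between the separate, relaxed molecules of the two sides, as the product side's energy less the reactant side's; a single level serves throughout, B3LYP-D3(BJ)/def2-SVP in the gas phase, for geometries and harmonic frequencies too; in this class two molecules become one; 298.15 K, every species an ideal gas at 1 atm. This step has an electronic reaction energy of -45.8 kcal/mol; in free energy it stands at -27.5 kcal/mol: a correction of +18.3 kcal/mol. +16.1 kcal/mol is the entropy term by itself: two freely moving molecules have become one, which trades translation and rotation for vibration; beside the entropy term stands +2.2 kcal/mol of zero-point energy and thermal enthalpy. Over 22,021 computed steps of every class in which two molecules become one (up to 28 non-hydrogen atoms), the correction has a median of +18.1 kcal/mol, and four in five lie between +16.1 kcal/mol and +19.7 kcal/mol; for a similar step of a class not counted here: add 18.1 kcal/mol to its electronic reaction energy; margin 2.0 kcal/mol. That margin comes from the classes counted, most of them cycloadditions, and does not hold for every class: many steps that join two molecules add only about 15 kcal/mol. Narrowed to this class (792 counted steps) the median correction is +17.5 kcal/mol and four in five fall between +16.2 kcal/mol and +18.8 kcal/mol; this step's own correction lies inside that range. With the class known, add 17.5 kcal/mol to a further step's electronic reaction energy to get the one in free energy, with a margin of 1.3 kcal/mol (how far that range reaches from its median); the margins told here describe the correction's spread, not the reaction energy's accuracy. On this step, by the count of molecules alone, -45.8 kcal/mol plus 18.1 kcal/mol gives -27.7 kcal/mol, 0.2 kcal/mol from the computed -27.5 kcal/mol: inside the count's margin of 2.0 kcal/mol. The class's rule yields -45.8 kcal/mol plus 17.5 kcal/mol, that is -28.3 kcal/mol, and leaves 0.8 kcal/mol to the computed -27.5 kcal/mol: inside the class's margin of 1.3 kcal/mol; here the coarser rule comes nearer. B3LYP-D3(BJ)/def2-SVP puts this step's electronic reaction energy too high: on the same geometries ωB97M-V/def2-TZVP gives -55.8 kcal/mol.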